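Question: what is "the barrier" of the step `CO/[CH:6]=[CH:4]/[CH:3]=[O:9].CC(C)O[CH:1]=[CH2:7]>>CO[C@H:6]1[CH:4]=[CH:3][O:9][C@@H:1](OC(C)C)[CH2:7]1`, given that one saddle point can be quoted as several numbers?

At the transition state the bonds change in a ring of six reacting atoms: C6, C4, C3 and O9 from the molecule with the methoxy group, C1 and C7 from the molecule with the isopropoxy group. C6 carries the methoxy group. C7 is the methylene end of the alkene, and its neighbour C1 carries the isopropoxy group. Around the ring, C6-C7 forms and O9-C1 forms, so two new bonds close it. In the same step C6-C4 drops to a single bond, C3-O9 drops to a single bond and C7-C1 drops to a single bond, and C4-C3 rises to a double bond. The product is a ring of six atoms that contains O9 and the double bond C4-C3, with the two ether groups on C6 and C1. As drawn, from left to right, this step is a hetero-Diels-Alder reaction of a heterodiene with an alkene. The transition state is endo, the reference group being the isopropoxy group.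

How high does that transition state lie? From which starting point is the height counted? What becomes of the number when the same geometries go to other levels?

The setting, unless another is named: electronic energy, ωB97M-V/def2-TZVP//B3LYP-D3(BJ)/def2-SVP, the gas phase, with a barrier measured from the separated molecules. In the calculation the step has a barrier that comes to 20.1 kcal/mol above the separated molecules, in electronic energy at ωB97M-V/def2-TZVP//B3LYP-D3(BJ)/def2-SVP in the gas phase.

The two partners also form a complex, a minimum at the reactant end of the path, and this offers a starting point of its own. This second starting point brings a barrier that comes to 23.3 kcal/mol above the complex of the two partners, in electronic energy at ωB97M-V/def2-TZVP//B3LYP-D3(BJ)/def2-SVP in the gas phase.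

How far apart do the two zeros lie at the level of the geometries? Counted from the complex of the two partners the barrier in electronic energy at B3LYP-D3(BJ)/def2-SVP in the gas phase is 5.7 kcal/mol higher than counted from the separated molecules. The depth of the complex is no sharp number here: in a double-zeta basis close partners borrow each other's basis functions, and that lowers both the complex and the transition state by a few kcal/mol against the separated molecules.

Now the level of theory: the geometries stay as they are, and the method for the energy changes. Side by side, the barrier in electronic energy above the separated molecules in the gas phase, always with the saddle point and the minima on both sides as optimised at B3LYP-D3(BJ)/def2-SVP, comes to 14.5 kcal/mol at B3LYP-D3(BJ)/def2-SVP, 16.6 kcal/mol at M06-2X/6-31G(d), 20.6 kcal/mol at M06-2X/def2-TZVP, 17.2 kcal/mol at ωB97X-D/def2-SVP and 20.1 kcal/mol at ωB97M-V/def2-TZVP.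

The shifts against the level of the geometries come one at a time. To begin with, set against B3LYP-D3(BJ)/def2-SVP, M06-2X/6-31G(d)//B3LYP-D3(BJ)/def2-SVP raises the barrier, counted from the separated molecules, by 2.1 kcal/mol; both barriers are in electronic energy in the gas phase. Next in line, set against B3LYP-D3(BJ)/def2-SVP, M06-2X/def2-TZVP//B3LYP-D3(BJ)/def2-SVP raises the barrier, counted from the separated molecules, by 6.1 kcal/mol; both barriers are in electronic energy in the gas phase. For the remaining comparison, set against B3LYP-D3(BJ)/def2-SVP, ωB97X-D/def2-SVP//B3LYP-D3(BJ)/def2-SVP raises the barrier, counted from the separated molecules, by 2.7 kcal/mol; both barriers are in electronic energy in the gas phase.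

Where does the step lead?

The step has a -21.3 kcal/mol reaction energy between the minima at the two ends of the path, in electronic energy at ωB97M-V/def2-TZVP//B3LYP-D3(BJ)/def2-SVP in the gas phase. The path shows a -17.5 kcal/mol reaction energy between the minima at the two ends of the path, in electronic energy at B3LYP-D3(BJ)/def2-SVP in the gas phase.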